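How high is the barrier for `CC[C:2]([CH:9]=[CH2:8])=[CH2:5].C[C:4]([N+](=O)[O-])=[CH2:7]>>CC[C:2]1=[CH:9][CH2:8][CH2:7][C@@:4](C)([N+](=O)[O-])[CH2:5]1`, and what does its transition state look like?

The forecaster's first thought on seeing these structures was that the nitro group on C4 would pull electron density strongly out of the alkene. Before we follow that thought, let us read the drawing together.

As drawn, from left to right, this step is a Diels-Alder reaction.

Partner A is `[CH2:8]=[CH:9][C:2](=[CH2:5])CC`, which bears C2, C5, C8 and C9, and partner B is `[CH2:7]=[C:4](C)[N+](=O)[O-]`, which bears C4 and C7. C2 of partner A carries the ethyl group, and C4 of partner B carries a methyl group as well as the nitro group. Two bonds form, C8-C7 and C5-C4, so a six-membered ring closes, and in the product C9-C2 is the double bond of that ring.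

Now let us follow the thought onward. From that pull the forecaster expected partner B to be a good acceptor and partner A, with its ethyl group, to be a modest donor. It reasoned that this polarity would make the two bonds form unevenly. The forecaster argued that the large coefficients would sit at C7 and C8, so C8-C7 should be the short bond at the transition state; it was probably mistaken about the coefficient at C8, since the ethyl group on C2 tends to put the diene's larger HOMO coefficient on C5. The forecaster thought that C5-C4 would be the long bond, because C4 would carry both a methyl and a nitro group and C5 would sit next to the ethyl-bearing C2. Uneven bond formation and a powerful acceptor should place the transition state early on the path. The forecaster judged the height of the barrier from the pairing of an activated alkene with an alkyl-bearing diene.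

Now we can open the calculation, beginning with the geometry. The saddle point carries a single imaginary frequency of 439i cm-1. Take C8-C7 now. The optimised structure has C8-C7 measuring 2.11 Å at the transition state; the forecast of 2.12 Å for C8-C7 is 0.01 Å longer than the calculated value and counts as a hit. Turn next to the other forming bond. In the same structure we see C5-C4 measuring 2.46 Å; the forecast of 2.60 Å for C5-C4 is 0.14 Å longer than the calculated value and counts as a hit. For scale, the calculation has C8-C7 measuring 1.54 Å at the product end of the path and C5-C4 measuring 1.55 Å.

Lengths alone leave open how far the bonds have come, so we need a second measure. Here the charges are IAO charges and the bond orders are of Wiberg's kind, in the IAO basis, at B3LYP-D3(BJ)/def2-SVP. At the saddle point, the two forming bonds show a C8-C7 bond order of 0.43 at the transition state and a C5-C4 bond order of 0.24. Put as progress, C8-C7 stands at 42% of its change in bond order, and C5-C4 stands at 24% of its change in bond order. On average the two forming bonds stand at 33% of their change in bond order, and the structure has a synchronicity of 0.73 at the transition state. The blind forecast that the transition state would be early holds: the saddle point is early.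

What happens to the charge between the two molecules? Partner A has given up 0.14 e of charge at the transition state, and partner B has taken up 0.14 e of charge at the transition state. Among the frontier orbitals, the gap from the HOMO of partner A to the LUMO of partner B at B3LYP-D3(BJ)/def2-SVP, 3.9 eV, is smaller than the gap from the HOMO of partner B to the LUMO of partner A at B3LYP-D3(BJ)/def2-SVP, 7.2 eV.

That leaves the energies, the part of your question we have saved for the end. For these, the level is ωB97M-V/def2-TZVP//B3LYP-D3(BJ)/def2-SVP in the gas phase, the energies are given in electronic energy and a barrier is counted from the separated molecules, unless something else is named. The transition state computed for this step is the exo one; the endo one lies lower in energy. Over the whole step, the calculation arrives at a reaction energy of -50.9 kcal/mol between the separate, relaxed molecules of the two sides, in electronic energy at ωB97M-V/def2-TZVP//B3LYP-D3(BJ)/def2-SVP in the gas phase. The barrier has parts you can inspect: the price of bending each partner into its saddle-point shape, and what their contact returns. The 17.0 kcal/mol of electronic energy to distort partner A, the 11.6 kcal/mol of electronic energy to distort partner B and the electronic interaction energy of -18.5 kcal/mol between them add up to the barrier of 10.1 kcal/mol in electronic energy above the separated molecules at B3LYP-D3(BJ)/def2-SVP in the gas phase. For the height you asked about, the calculation settles at a barrier of 17.6 kcal/mol above the separated molecules, in electronic energy at ωB97M-V/def2-TZVP//B3LYP-D3(BJ)/def2-SVP in the gas phase. The blind forecast of 19.5 kcal/mol for the barrier in electronic energy above the separated molecules at ωB97M-V/def2-TZVP//B3LYP-D3(BJ)/def2-SVP in the gas phase lies 1.9 kcal/mol over the calculated value and counts as a hit.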